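`c1(ccc(cc1)O[C@@H]1[C@@H](COc2ccc(C)cc2)O[C@H](n2c(=O)[c:9](c(Cl)cn2)[Cl:7])C1)C.C[S-:6]`

What barrier does this step have, and what do C9-S6 and C9-Cl7 look like at the saddle point: `c1(ccc(cc1)O[C@@H]1[C@@H](COc2ccc(C)cc2)O[C@H](n2c(=O)[c:9](c(Cl)cn2)[Cl:7])C1)C.C[S-:6]>>c1cc(C)ccc1OC[C@H]1O[C@H](n2ncc(Cl)[c:9](c2=O)[S:6]C)C[C@@H]1Oc1ccc(C)cc1.[Cl-:7]`?

The forecaster reasoned from these structures that the ring should be a good electrophile at C9. It reasoned, mistakenly, that charge pushed in at that carbon could spread onto the carbonyl oxygen and the ring nitrogens, whereas conjugation carries it only to the other chlorinated carbon and the imine-type nitrogen. The forecaster thought that the neighbouring chlorine would add inductive pull. The forecaster argued that chloride would be a good leaving group. The highest point was expected to be the approach of sulfur, with C9 pyramidalising and Cl7 stretching. The forecaster expected C9-S6 at that point to be somewhat longer than a normal single bond. The forecaster expected C9-Cl7 to be stretched only in part because the ring could absorb the charge without fully expelling chloride. The bare thiolate should be reactive, but the forecaster thought that it was a soft anion and, mistakenly, that its charge was delocalised, when in fact the charge sits on sulfur. The forecaster reasoned that contacts between the two partners would have to be partly given up for the attack. The forecaster inferred its barrier from these contacts and from the reactivity of the thiolate.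

Now let us look again at what is drawn. The six-membered ring holds two adjacent nitrogens and a carbonyl group, and two neighbouring ring carbons each bear a chlorine. C9 is the one of these joined to the carbonyl carbon. One ring nitrogen carries a five-membered ring that contains an oxygen, and that ring bears two methylphenoxy groups, one of them through a methylene link. The methanethiolate has its formal negative charge on S6. Two bonds change: C9-S6 forms and C9-Cl7 breaks.

In kind, the step is an attack of an anion at an aromatic carbon that carries a halogen.

Both energies and geometries rest on a neural network potential named OrbMol v2.

The measure is gas-phase free energy (298 K, 1 atm, low modes treated after Grimme), from the partners' complex, unless noted.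

For this step the calculation arrives at a barrier that comes to 3.0 kcal/mol. The blind guess of 11.0 kcal/mol for the barrier was 8.0 kcal/mol too high. The step as a whole carries a -34.1 kcal/mol reaction energy from start to end of the path, with the products still together as one complex. The barrier rests on one starting conformer.

Next come the two bonds themselves. Bond orders (Wiberg) and charges are from GFN2-xTB. The calculation shows C9-S6 with a bond order of 0.33 at the saddle and C9-Cl7 with a bond order of 0.97.

Let us take the sulfur side now. The optimised structures have C9-S6 measuring 1.74 Å at the product end and C9-S6 at 2.46 Å at the saddle point. The guess of 2.20 Å for C9-S6 turned out 0.26 Å too short.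

That leaves the chlorine side. Here the geometries show C9-Cl7 at 1.70 Å at the start of the path and C9-Cl7 at 1.73 Å in the transition state. The forecast of 1.95 Å for C9-Cl7 was 0.22 Å too long. The potential approximates ωB97M-V in def2-TZVPD. The energy of the saddle point was lowered by three tenths of a kcal/mol, to agree with DFT on like steps.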